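When the two molecules below combine, how far have the two new bonds come at the saddle point? The reaction reads `C[N-:7][N+:3]#[C:6]C1CC1.FC(F)(F)[N:5]=[CH2:2]>>C[N:7]1[N:3]=[C:6](C2CC2)[N:5](C(F)(F)F)[CH2:2]1`. The step drawn here, read from left to right, is a 1,3-dipolar cycloaddition of a nitrile imine to an imine. Here partner A is `C[N-:7][N+:3]#[C:6]C1CC1`, which bears N3, C6 and N7, and partner B is `[CH2:2]=[N:5]C(F)(F)F`, which bears C2 and N5.

Two bonds have to form, C6-N5 and N7-C2, and the product is a five-membered ring. The triple bond C6-N3 becomes a double bond, and N5-C2 drops to a single bond. Partner A carries a formal negative charge on N7 and a formal positive charge on N3, with a methyl group on N7 and a cyclopropyl group on C6. Partner B carries the trifluoromethyl group on N5, and its other reacting atom, C2, is a methylene end. Each new bond joins one end of partner A to one end of partner B: N7 meets the methylene carbon, and C6 meets the nitrogen that bears the trifluoromethyl group. Three questions stay open. How long is each new bond at the transition state? How much of its change has each made there? Which partner gives electrons to the other?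

The saddle point holds the reacting atoms in a ring of five atoms, and the optimised structure has C6-N5 at 2.43 Å and N7-C2 at 2.17 Å at the transition state. The finished ring has C6-N5 at 1.43 Å at the product end of the path and N7-C2 at 1.46 Å. Lengths alone leave the extent of bonding open, and for that measure the bond orders are of Wiberg's kind, in the IAO basis and the charges are IAO charges. In the calculation, the bond order of N7-C2 at the transition state, 0.31, is larger than that of C6-N5, 0.15. Along the path, C6-N5 stands at 11% of its change in bond order at the transition state, and N7-C2 stands at 22% of its change in bond order. The two forming bonds have made 17% of their change in bond order on average, and this is an early transition state. The existing bonds among the reacting atoms show a bond order of 2.17 for C6-N3 at the transition state, a bond order of 1.62 for N5-C2 and a bond order of 1.37 for N7-N3.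

The question of the electrons brings in orbital energies, and from here on the level is B3LYP-D3(BJ)/def2-SVP in the gas phase, the energies are given in electronic energy and a barrier is counted from the separated molecules, unless something else is named. For the two possible pairings of occupied and empty orbitals, the gap from the HOMO of partner A to the LUMO of partner B, 4.0 eV, is smaller than the gap from the HOMO of partner B to the LUMO of partner A, 8.1 eV. Do the charges on the two reacting nitrogen ends shift along the way? Partner A shows -0.31 e on N7 at the reactant end of the path against -0.24 e on N7 at the transition state. Partner B shows -0.33 e on N5 at the reactant end of the path against -0.38 e on N5 at the transition state.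

How high, then, is the saddle point? The calculation gives a barrier of -7.2 kcal/mol at B3LYP-D3(BJ)/def2-SVP in the gas phase, in electronic energy, above the separated molecules. The second figure for the same saddle point is a barrier of 1.6 kcal/mol at B3LYP-D3(BJ)/def2-SVP in the gas phase, in electronic energy, above the complex of the two partners. Counted from the complex of the two partners the barrier in electronic energy at B3LYP-D3(BJ)/def2-SVP in the gas phase is 8.8 kcal/mol higher than counted from the separated molecules. One caution: in a basis of this size each partner borrows the other's basis functions once the two are close, which lowers the complex and the transition state by a few kcal/mol against the separated molecules (basis-set superposition). The minus sign means that the saddle point lies below the separated molecules, which first bind to the complex. Where does the step end? Its balance is a reaction energy of -64.5 kcal/mol at B3LYP-D3(BJ)/def2-SVP in the gas phase, in electronic energy, between the separate, relaxed molecules of the two sides.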